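`N#C[C:7]([CH:8]=[CH2:6])=[CH2:1].CO/[CH:9]=[CH:3]/C#N`

Two new single bonds have to be made, C6-C9 and C1-C3; no bond is broken outright. The partners are the diene `C=CC(=C)C#N`, with labels `N#C[C:7]([CH:8]=[CH2:6])=[CH2:1]`, and the alkene `CO/C=C/C#N`, with labels `CO/[CH:9]=[CH:3]/C#N`. In the diene, C1 and C6 are the two methylene ends, C7 carries a cyano group, and C8 carries a hydrogen. In the alkene, C9 bears the methoxy group and C3 bears a cyano group. As C6-C9 forms and C1-C3 forms, C6-C8 drops to a single bond, C7-C1 drops to a single bond and C9-C3 drops to a single bond, while C8-C7 rises to a double bond. The product is the cyclohexene `CO[C@@H]1CC=C(C#N)C[C@H]1C#N`, whose drawn ring holds all six of these carbons. At the saddle point the reacting atoms form a ring of six atoms, and its shape is exo. The saddle point and the minima on both sides of it were optimised at B3LYP-D3(BJ)/def2-SVP in the gas phase; every other level enters as a single point on those geometries.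

How high does the saddle point stand above the two separated molecules, and how does that number differ when another level is named beside it? A convention is needed at this point: what follows is electronic energy at B3LYP-D3(BJ)/def2-SVP in the gas phase wherever nothing else is named, with each barrier counted from the separated molecules. For this cycloaddition, on the geometries optimised at B3LYP-D3(BJ)/def2-SVP, the saddle point's and those of the minima on both sides, the barrier in electronic energy above the separated molecules in the gas phase comes to 17.8 kcal/mol at B3LYP-D3(BJ)/def2-SVP, 17.1 kcal/mol at B3LYP-D3(BJ)/6-31G(d), 21.3 kcal/mol at M06-2X/6-311+G(d,p), 19.9 kcal/mol at M06-2X/6-31G(d), 23.4 kcal/mol at ωB97X-D/6-311+G(d,p) and 21.7 kcal/mol at ωB97X-D/def2-SVP.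

What does the ring closure return? At the geometry's own level the calculation finds a reaction energy of -39.9 kcal/mol in electronic energy between the separate, relaxed molecules of the two sides at B3LYP-D3(BJ)/def2-SVP in the gas phase. With the other basis set comes a reaction energy of -40.2 kcal/mol in electronic energy between the separate, relaxed molecules of the two sides at B3LYP-D3(BJ)/6-31G(d)//B3LYP-D3(BJ)/def2-SVP in the gas phase. The next two single points yield a reaction energy of -42.2 kcal/mol in electronic energy between the separate, relaxed molecules of the two sides at M06-2X/6-311+G(d,p)//B3LYP-D3(BJ)/def2-SVP in the gas phase and a reaction energy of -45.9 kcal/mol in electronic energy between the separate, relaxed molecules of the two sides at M06-2X/6-31G(d)//B3LYP-D3(BJ)/def2-SVP in the gas phase. The remaining pair has a reaction energy of -42.9 kcal/mol in electronic energy between the separate, relaxed molecules of the two sides at ωB97X-D/6-311+G(d,p)//B3LYP-D3(BJ)/def2-SVP in the gas phase and a reaction energy of -47.3 kcal/mol in electronic energy between the separate, relaxed molecules of the two sides at ωB97X-D/def2-SVP//B3LYP-D3(BJ)/def2-SVP in the gas phase.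

What remains is each barrier's distance from that of the geometry's own level, in the same order of levels. Going from B3LYP-D3(BJ)/def2-SVP to B3LYP-D3(BJ)/6-31G(d)//B3LYP-D3(BJ)/def2-SVP, in electronic energy in the gas phase, moves the barrier, counted from the separated molecules, by 0.6 kcal/mol, which counts as about the same. Going from B3LYP-D3(BJ)/def2-SVP to M06-2X/6-311+G(d,p)//B3LYP-D3(BJ)/def2-SVP, in electronic energy in the gas phase, raises the barrier, counted from the separated molecules, by 3.5 kcal/mol. Going from B3LYP-D3(BJ)/def2-SVP to M06-2X/6-31G(d)//B3LYP-D3(BJ)/def2-SVP, in electronic energy in the gas phase, raises the barrier, counted from the separated molecules, by 2.1 kcal/mol. Going from B3LYP-D3(BJ)/def2-SVP to ωB97X-D/6-311+G(d,p)//B3LYP-D3(BJ)/def2-SVP, in electronic energy in the gas phase, raises the barrier, counted from the separated molecules, by 5.6 kcal/mol. Going from B3LYP-D3(BJ)/def2-SVP to ωB97X-D/def2-SVP//B3LYP-D3(BJ)/def2-SVP, in electronic energy in the gas phase, raises the barrier, counted from the separated molecules, by 3.9 kcal/mol.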